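Start with the bonds that form and break, and keep the whole step in front of you: `[Pd+:2]<-1([C@@H:3]([CH2:6]c2cc([nH]c2Cl)C(=O)/C=C/c2cc(OC)c(cc2)OC)C(OC)=O)<-[P:5](C)(C)CCC[P:1]1(C)C>>[PdH+:2]<-1<-2(<-[CH:6](=[CH:3]2C(=O)OC)c2cc([nH]c2Cl)C(/C=C/c2ccc(OC)c(OC)c2)=O)<-[P:1](CCC[P:5]1(C)C)(C)C`

By the drawing, Pd2-H6 forms, and C6-H6 breaks; C6 joins Pd2 as part of the bound alkene. The drawing shows a beta-hydride elimination at cationic palladium. An arrow in the drawing shows a ligand atom that lends electrons to the metal, and neighbouring carbons with arrows are held side-on as one unit. The energies and structures stem from a neural network potential, OrbMol v2.

What sits on the metal? The ligands of Pd2 at the start include bis(dimethylphosphino)propane. Its propane chain links P1 to P5 and, together with Pd2, completes a ring. C3 sits directly on Pd2 as the alkyl partner and carries a methyl ester. C6 carries a pyrrole ring with a chlorine on it, and a ketone on that ring leads through a carbon-carbon double bond to a dimethoxyphenyl ring.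

Now for what the drawing leaves open. What is already touching the metal? The drawing leaves it out, but at the start H6 and C6 are already held by Pd2, an agostic contact. Which atoms face each other across Pd2? At the start C3 stands across Pd2 from P5, at the end the former H6 from P1; forms with the ligands rearranged were not examined. How do the substituents lie on the new alkene? At the end the two groups on the bound alkene stand on one side of the double bond. And what about the charge? The complex bears a single positive charge, and the counterion was left out.

Let the three points tell you the shape, beginning at the migrating hydrogen. At the outset C6-H6 is 1.19 Å, at the top 1.73 Å; Pd2-H6 passes from 1.58 Å at the top to 1.57 Å at the finish. What happens around the carbon framework? Pd2-C6 is 2.36 Å at the outset and 2.32 Å at the top. Pd2-C3 goes from 2.04 Å through 2.17 Å at the top to 2.30 Å. At the outset C3-C6 is 1.50 Å, at the top 1.41 Å, at the finish 1.37 Å. And the two phosphorus atoms? Pd2-P1 measures 2.34 Å at the top, against 2.26 Å at the outset and 2.37 Å at the finish. Pd2-P5 goes from 2.34 Å at the outset to 2.28 Å at the top and to 2.24 Å at the finish.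

Last, you need the footing of the energies. OrbMol v2 imitates ωB97M-V/def2-TZVPD; a small network taught at this level on similar steps corrected its electronic energies. Zero-point energy is missing from the electronic energies, while a hydrogen moves in this step. The measure is gas-phase electronic energy, from the starting minimum. The path crosses a saddle point 5.7 kcal/mol above the start. The barrier is that of a single initial conformer. The step ends 4.1 kcal/mol above its start. In one direction, forward or back, the barrier is near the error of the method.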